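`O=C[C:9]1=[CH:2][CH2:7][S:4][CH:8]=[CH:3]1>>O=C/[C:9]([CH:2]=[CH2:7])=[CH:3]/[CH:8]=[S:4]`

`[CH:9]1=[CH:2][CH2:7][S:4][CH:8]=[CH:3]1>>[CH:9](/[CH:2]=[CH2:7])=[CH:3]/[CH:8]=[S:4]`

Taken from left to right as drawn, each of the two reactions is a six-electron ring opening of a 2H-thiopyran, in which the bond from sulfur to the saturated ring carbon breaks, to an open-chain thiocarbonyl compound with a cis middle double bond.

One group separates the two structures: C9 carries a formyl group in the formyl member and a hydrogen atom in the hydrogen member. The left-hand side of each reaction is a six-membered ring, running S4, C7, C2, C9, C3, C8. The right-hand side of each is an open chain with a methylene end at C7 and a thiocarbonyl end at S4. Both members change the same bonds: S4-C7 breaks; S4-C8, C7-C2 and C9-C3 each rise to a double bond; C2-C9 and C3-C8 each drop to a single bond. The formyl group stands on C9 on both sides, so it sits on an atom whose bonds change. On both sides, that atom lies two bonds from C7 and three from S4.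

The structures of reactants and products were optimised once, at B3LYP-D3(BJ)/def2-SVP, and their harmonic frequencies come from that level too; neither the level nor the medium changes: each number is a reaction energy at B3LYP-D3(BJ)/def2-SVP in the gas phase; two reaction energies within 1.0 kcal/mol of each other are too close to call; otherwise the more negative one is named as the lower; for both members the reaction energy is taken between the reactant and the product, each at its lowest located minimum, right-hand side less left-hand side; the conditions behind a free energy are an ideal gas at 1 atm for each molecule, and 298.15 K.

In electronic energy, 17.1 kcal/mol is computed as the reaction energy of the formyl member, 12.9 kcal/mol as that of the hydrogen member; the two differ by 4.2 kcal/mol, with the hydrogen member the lower.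

The formyl member's reaction energy in free energy amounts to 15.0 kcal/mol, the hydrogen member's to 10.7 kcal/mol: the hydrogen member is lower in reaction energy by 4.3 kcal/mol.

The difference, the hydrogen member's reaction energy less the formyl member's, is what a formal exchange would cost or give: the hydrogen member's reaction forwards together with the formyl member's backwards.

The formyl member's reaction energy shifts by -2.1 kcal/mol between electronic energy and free energy; the hydrogen member's shifts by -2.2 kcal/mol; with its sign, the difference is -4.2 kcal/mol before and -4.3 kcal/mol after the change, 0.1 kcal/mol apart.

For this class the count runs over 222 pairs, which draw on 205 reactions: 0.3 kcal/mol is the median size of a difference's change, 2.8 kcal/mol that of a reaction energy's shift; in eight pairs out of ten the change is 0.6 kcal/mol or less; for the 181 pairs that can be ranked in electronic energy, the ranking in free energy is the same in 171, reversed in none and too close to call in 10; this pair is one of the pairs counted for the class.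

For one more pair from the class, take the difference in free energy to be its value in electronic energy: within 0.6 kcal/mol of that value eight times out of ten; the lower member stays the lower in 171 of 181 pairs that can be ranked; one reaction energy alone shifts by 2.8 kcal/mol in the median, at least double the 0.3 kcal/mol of a difference; agreement between the two settings is counted; the accuracy of the harmonic treatment is a separate matter.

This pair's own difference changes by 0.1 kcal/mol between the two settings, within the rule's 0.6 kcal/mol; and the hydrogen member keeps the lower reaction energy from electronic energy to free energy.

How often such an estimate holds was counted on some computed cases of the class; for further cases it may hold less often.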